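I look at `[N-:7]=[N+:1]=[O:4].C1CC([C:5]2=[CH:8]CCCC2)C1>>C1CC([C@@:5]23CCCC[C@@H:8]2[N:7]=[N:1][O:4]3)C1` and start with the bonds to make. O4-C5 forms and N7-C8 forms. C5-C8 drops to a single bond, and O4-N1 drops to a single bond. No bond is drawn as broken outright. As drawn, from left to right, this step is a 1,3-dipolar cycloaddition of nitrous oxide to an alkene.

I read the alkene next. C5 and C8 both sit in the six-membered ring. C5 carries the four-membered ring, and C8 carries a hydrogen. At the saddle point the reacting atoms form a ring of five atoms. The calculation locates that saddle point and the minima on both sides at B3LYP-D3(BJ)/def2-SVP. Every other level is a single point on those structures.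

So I have three questions. How high is the barrier at the level of the geometry? What does each single point give? How far does each one shift the barrier?

The setting, unless another is named: electronic energy, B3LYP-D3(BJ)/def2-SVP, the gas phase, with a barrier measured from the separated molecules. I begin there, and the step needs a 22.8 kcal/mol barrier at B3LYP-D3(BJ)/def2-SVP in the gas phase, in electronic energy, above the separated molecules. Now I switch to another functional and stay on those structures. This single point gives a 26.2 kcal/mol barrier at M06-2X/6-31G(d)//B3LYP-D3(BJ)/def2-SVP in the gas phase, in electronic energy, above the separated molecules. A third functional comes next, and I write down a 27.7 kcal/mol barrier at ωB97X-D/def2-SVP//B3LYP-D3(BJ)/def2-SVP in the gas phase, in electronic energy, above the separated molecules. Then I change the basis set alone. That single point comes to a 31.7 kcal/mol barrier at ωB97X-D/def2-TZVP//B3LYP-D3(BJ)/def2-SVP in the gas phase, in electronic energy, above the separated molecules.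

What about the two ends of the step, level by level? At the level of the geometry, the reaction comes out with a -10.2 kcal/mol reaction energy at B3LYP-D3(BJ)/def2-SVP in the gas phase, in electronic energy, between the separate, relaxed molecules of the two sides. The second level gives a -20.0 kcal/mol reaction energy at M06-2X/6-31G(d)//B3LYP-D3(BJ)/def2-SVP in the gas phase, in electronic energy, between the separate, relaxed molecules of the two sides. The third level gives a -14.6 kcal/mol reaction energy at ωB97X-D/def2-SVP//B3LYP-D3(BJ)/def2-SVP in the gas phase, in electronic energy, between the separate, relaxed molecules of the two sides. The changed basis set gives a -9.8 kcal/mol reaction energy at ωB97X-D/def2-TZVP//B3LYP-D3(BJ)/def2-SVP in the gas phase, in electronic energy, between the separate, relaxed molecules of the two sides.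

Now I return to the barrier and set each single point against the level of the geometry, in the same order. I take the second functional to begin with: going from B3LYP-D3(BJ)/def2-SVP to M06-2X/6-31G(d)//B3LYP-D3(BJ)/def2-SVP, in electronic energy in the gas phase, raises the barrier, counted from the separated molecules, by 3.4 kcal/mol. For the third, going from B3LYP-D3(BJ)/def2-SVP to ωB97X-D/def2-SVP//B3LYP-D3(BJ)/def2-SVP, in electronic energy in the gas phase, raises the barrier, counted from the separated molecules, by 4.9 kcal/mol. And with the basis set changed, going from B3LYP-D3(BJ)/def2-SVP to ωB97X-D/def2-TZVP//B3LYP-D3(BJ)/def2-SVP, in electronic energy in the gas phase, raises the barrier, counted from the separated molecules, by 8.9 kcal/mol.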